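The new bond lies in a ring of three atoms at the saddle point, and around it the ring of `C[c:8]1[nH][c:6](O)[cH:1][cH:7]1` is rebuilt. In the reactant, C8 carries the methyl group and C6 the hydroxyl group; both are bonded to the ring nitrogen, and the two are linked on the other side through C7 and C1. The product is `C[C:8]12N[C:6]1(O)[CH:1]=[CH:7]2`. The whole step reads `C[c:8]1[nH][c:6](O)[cH:1][cH:7]1>>C[C:8]12N[C:6]1(O)[CH:1]=[CH:7]2`. C6-C8 forms, so the old ring is divided in two: the nitrogen stands on one side of the new bond, C1 and C7 on the other. C6-C1 drops to a single bond, C1-C7 rises to a double bond, and C8-C7 drops to a single bond. No atom leaves or migrates; the methyl and hydroxyl groups stay where they were, now on the two bridgehead carbons.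

How high is the climb to this saddle point, how far above the reactant does the bicyclic product lie, and how much do both numbers move when the level of theory is changed? A convention comes before the energies: unless something else is named, an energy here is an electronic energy at B3LYP-D3(BJ)/def2-SVP in the gas phase, and a barrier is counted from the minimum at the reactant end of the path. The saddle point and both minima were optimised at B3LYP-D3(BJ)/def2-SVP. For the climb the calculation gives a barrier of 98.8 kcal/mol in electronic energy above the minimum at the reactant end of the path at B3LYP-D3(BJ)/def2-SVP in the gas phase. For the product end it gives a reaction energy of 80.0 kcal/mol in electronic energy between the minima at the two ends of the path at B3LYP-D3(BJ)/def2-SVP in the gas phase.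

What does the dispersion term contribute? Leaving it out, the calculation gives a barrier of 98.9 kcal/mol in electronic energy above the minimum at the reactant end of the path at B3LYP/def2-SVP//B3LYP-D3(BJ)/def2-SVP in the gas phase, and at B3LYP-D3(BJ)/def2-SVP, in electronic energy, the D3(BJ) dispersion term moves the barrier, counted from the minimum at the reactant end of the path, by 0.1 kcal/mol, which counts as about the same. The product end then shows a reaction energy of 79.9 kcal/mol in electronic energy between the minima at the two ends of the path at B3LYP/def2-SVP//B3LYP-D3(BJ)/def2-SVP in the gas phase.

The next functional comes with the triple-zeta basis set. Here the calculation gives a barrier of 96.7 kcal/mol in electronic energy above the minimum at the reactant end of the path at M06-2X/def2-TZVP//B3LYP-D3(BJ)/def2-SVP in the gas phase, beside a reaction energy of 74.3 kcal/mol in electronic energy between the minima at the two ends of the path at M06-2X/def2-TZVP//B3LYP-D3(BJ)/def2-SVP in the gas phase. Against the level of the geometry, going from B3LYP-D3(BJ)/def2-SVP to M06-2X/def2-TZVP//B3LYP-D3(BJ)/def2-SVP, in electronic energy in the gas phase, lowers the barrier, counted from the minimum at the reactant end of the path, by 2.1 kcal/mol.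

The remaining functional uses the same triple-zeta basis set. The calculation gives a barrier of 95.8 kcal/mol in electronic energy above the minimum at the reactant end of the path at ωB97M-V/def2-TZVP//B3LYP-D3(BJ)/def2-SVP in the gas phase, beside a reaction energy of 73.1 kcal/mol in electronic energy between the minima at the two ends of the path at ωB97M-V/def2-TZVP//B3LYP-D3(BJ)/def2-SVP in the gas phase. Against the level of the geometry, going from B3LYP-D3(BJ)/def2-SVP to ωB97M-V/def2-TZVP//B3LYP-D3(BJ)/def2-SVP, in electronic energy in the gas phase, lowers the barrier, counted from the minimum at the reactant end of the path, by 2.9 kcal/mol.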